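Start on the board with the whole step: `C1C[C:7](=[CH2:6])[C:9]1=[CH2:4].CCOC[CH:2]=[O:5]>>CCOC[C@@H:2]1[CH2:4][C:9]2=[C:7](CC2)[CH2:6][O:5]1`. Two bonds have to be made, C4-C2 and C6-O5. What has to be broken? In the drawing no bond goes entirely: C4-C9 drops to a single bond, C7-C6 drops to a single bond, C2-O5 drops to a single bond, and C9-C7 rises to a double bond. As drawn, from left to right, this step is a hetero-Diels-Alder reaction of a diene with a heterodienophile.

Now read the partners, with your finger on the labels. The diene `[CH2:4]=[C:9]1CC[C:7]1=[CH2:6]` is a four-membered ring in which the neighbours C7 and C9 each carry a methylene end: C6 on C7, C4 on C9. In `CCOC[CH:2]=[O:5]` the carbonyl carbon is C2, its oxygen is O5, and C2 also bears the chain with the ethoxy group. Trace the new bonds around and you reach `CCOC[C@@H:2]1[CH2:4][C:9]2=[C:7](CC2)[CH2:6][O:5]1`: a six-membered ring of O5, C2, C4, C9, C7 and C6, sharing one edge with the four-membered ring.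

The saddle point between these two sides was optimised at B3LYP-D3(BJ)/def2-SVP in gas phase, and so were the minima on both sides. At the saddle point the reacting atoms form a ring of six atoms, and the shape is endo. Every other level you meet today is a single point on that one set of structures. Two questions are open. How high is the barrier at each level? And what is the reaction energy at each?

Energies are given in electronic energy at B3LYP-D3(BJ)/def2-SVP in the gas phase and a barrier is counted from the separated molecules, unless something else is named. The geometry's own level gives a barrier of 17.0 kcal/mol at B3LYP-D3(BJ)/def2-SVP in the gas phase, in electronic energy, above the separated molecules. For the whole step it gives a reaction energy of -24.2 kcal/mol at B3LYP-D3(BJ)/def2-SVP in the gas phase, in electronic energy, between the separate, relaxed molecules of the two sides.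

What is the dispersion term worth here? Take it out of the energy and look at what remains. That single point has a barrier of 26.4 kcal/mol at B3LYP/def2-SVP//B3LYP-D3(BJ)/def2-SVP in the gas phase, in electronic energy, above the separated molecules. For the whole step it has a reaction energy of -18.2 kcal/mol at B3LYP/def2-SVP//B3LYP-D3(BJ)/def2-SVP in the gas phase, in electronic energy, between the separate, relaxed molecules of the two sides. At B3LYP-D3(BJ)/def2-SVP, in electronic energy, the D3(BJ) dispersion term lowers the barrier, counted from the separated molecules, by 9.4 kcal/mol.

On to the next functional, with the basis set unchanged. What do you get? This single point carries a barrier of 14.7 kcal/mol at PBE0-D3(BJ)/def2-SVP//B3LYP-D3(BJ)/def2-SVP in the gas phase, in electronic energy, above the separated molecules. Across the whole step the calculation has a reaction energy of -33.1 kcal/mol at PBE0-D3(BJ)/def2-SVP//B3LYP-D3(BJ)/def2-SVP in the gas phase, in electronic energy, between the separate, relaxed molecules of the two sides. Set against B3LYP-D3(BJ)/def2-SVP, PBE0-D3(BJ)/def2-SVP//B3LYP-D3(BJ)/def2-SVP lowers the barrier, counted from the separated molecules, by 2.3 kcal/mol; both barriers are in electronic energy in the gas phase.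

Stay with that functional and change the basis set. And now? Here you find a barrier of 18.4 kcal/mol at PBE0-D3(BJ)/def2-TZVP//B3LYP-D3(BJ)/def2-SVP in the gas phase, in electronic energy, above the separated molecules. The two sides of the step stand at a reaction energy of -27.3 kcal/mol at PBE0-D3(BJ)/def2-TZVP//B3LYP-D3(BJ)/def2-SVP in the gas phase, in electronic energy, between the separate, relaxed molecules of the two sides. Set against B3LYP-D3(BJ)/def2-SVP, PBE0-D3(BJ)/def2-TZVP//B3LYP-D3(BJ)/def2-SVP raises the barrier, counted from the separated molecules, by 1.4 kcal/mol; both barriers are in electronic energy in the gas phase.

One further functional remains, on that same basis set. Its single point comes out with a barrier of 24.1 kcal/mol at ωB97X-D/def2-TZVP//B3LYP-D3(BJ)/def2-SVP in the gas phase, in electronic energy, above the separated molecules. For the whole step you have a reaction energy of -22.6 kcal/mol at ωB97X-D/def2-TZVP//B3LYP-D3(BJ)/def2-SVP in the gas phase, in electronic energy, between the separate, relaxed molecules of the two sides. Set against B3LYP-D3(BJ)/def2-SVP, ωB97X-D/def2-TZVP//B3LYP-D3(BJ)/def2-SVP raises the barrier, counted from the separated molecules, by 7.1 kcal/mol; both barriers are in electronic energy in the gas phase.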